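A cyano group on a methylene carbon and an ethyl ester group stand next to the reacting atoms in `N#CC[N:9]=[N+:1]=[N-:2].CCOC(=O)[C:3]#[CH:8]>>CCOC(=O)[c:3]1[n:9](CC#N)[n:1][n:2][cH:8]1`. As drawn, from left to right, this step is a 1,3-dipolar cycloaddition of an azide to an alkyne. The azide is an open chain of three nitrogens, N9, N1 and N2. N9 carries the cyanomethyl group through a single bond to the methylene carbon and is drawn with a double bond to the central atom N1, which bears a formal positive charge. N1 is drawn with a second double bond to N2, the end atom of the chain, which bears a formal negative charge and has no substituent; the two formal charges cancel, and the molecule as a whole is neutral. The alkyne is also open-chain, with a triple bond between C3 and C8. C3 is bonded to the carbonyl carbon of the ester group, whose single-bonded oxygen carries the ethyl group, and C8 is the end of the alkyne and bears one hydrogen. The reacting atoms of the azide are therefore its two outer nitrogens, and those of the alkyne are its two triple-bonded carbons. Two bonds form: N9-C3 joins the substituted end of the azide to the substituted end of the alkyne, and N2-C8 joins the two unsubstituted ends. C3-C8 is a triple bond in the alkyne and a ring bond in the product, and N9-N1 and N1-N2 are each drawn as a double bond in the azide and as a ring bond in the product. No atom leaves, and the cyano and ester groups are drawn alike on both sides. New in the product is a five-membered ring of three nitrogens and two carbons, with the ester group on C3, the cyanomethyl group on the neighbouring ring atom N9, and the hydrogen on C8. B3LYP-D3(BJ)/def2-SVP for energies, geometries and harmonic frequencies alike, ideal gases at 298.15 K and 1 atm each; in this class two molecules meet at the saddle point, and barriers count from the separated molecules. A Gibbs free energy of activation adds to the electronic barrier the changes in zero-point energy, thermal enthalpy and, times minus the temperature, entropy. 9.2 kcal/mol in electronic energy, 22.8 kcal/mol in free energy: a correction of +13.6 kcal/mol. By itself the entropy term is +13.3 kcal/mol: two molecules that moved freely are one unit at the saddle point, and that motion is now vibration. Four in five of 132 counted reactions of the class show a correction from +11.5 kcal/mol to +14.1 kcal/mol, median +12.4 kcal/mol; here it lies inside that range. For a further reaction of the class: its electronic barrier plus 12.4 kcal/mol, margin 1.7 kcal/mol: enough in at least four of five counted reactions. For this reaction the sum is 21.6 kcal/mol, the computed barrier 22.8 kcal/mol: a gap of 1.2 kcal/mol, inside the margin.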